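`CCC(=O)C[C:1](CC(=O)CC)=[O+:2][O-:6]`

Which bonds have to be made and broken among C1, O2 and O6 in `CCC(=O)C[C:1](CC(=O)CC)=[O+:2][O-:6]>>CCC(=O)C[C:1]1(CC(=O)CC)[O:2][O:6]1`? As drawn, from left to right, this step is a closure of a carbonyl oxide to a dioxirane.

What is each molecule? The one on the left is the carbonyl oxide: C1 is double-bonded to O2, and O2, with a formal positive charge, is singly bonded to O6, with a formal negative charge. The one on the right is the dioxirane: C1, O2 and O6 make up a three-membered ring, and all three atoms are formally neutral.

Which bonds are new, and which are gone? C1-O6 forms, joining the carbon to the terminal oxygen and closing the ring. C1-O2 drops to a single bond. No bond among these three atoms breaks.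

What sits at the reacting atoms? C1 bears two identical chains and carries no hydrogen. Each chain is attached through a methylene group, which leads to a ketone carbonyl that carries an ethyl group. On the left, C1 has three neighbours and O6 has one. On the right, C1 has four neighbours, the two methylene carbons, O2 and O6, and O6 has two.

Electronic energies in the gas phase are used throughout; reaction energies are differences between the reactant and the product, each at its lowest located minimum; the geometries come from B3LYP-D3(BJ)/def2-SVP and stay the same at both levels. The reaction energy of this step is -26.1 kcal/mol at M06-2X/def2-TZVP, -24.9 kcal/mol at ωB97M-V/def2-TZVP; the shift is +1.2 kcal/mol. Within the class, over 32 counted steps, the median shift is +1.3 kcal/mol, with eight of ten between +1.0 kcal/mol and +1.4 kcal/mol; among those counted, this step lies inside that span. With a further step of this class in hand, its reaction energy at M06-2X/def2-TZVP plus 1.3 kcal/mol stands for the one at ωB97M-V/def2-TZVP, allowing 0.3 kcal/mol, that span's farthest reach from its median; what the margin covers is the shift's spread among the counted steps, not the error of either level. For this step the rule yields -26.1 kcal/mol plus 1.3 kcal/mol, that is -24.8 kcal/mol; the value computed at ωB97M-V/def2-TZVP is -24.9 kcal/mol, a gap of 0.1 kcal/mol, inside the margin; the rule aside, 1.2 kcal/mol separates the value at M06-2X/def2-TZVP from the value at ωB97M-V/def2-TZVP.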